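Which bonds have to be made and broken in `CC[C:2](C)=[N+:4]=[N-:5].C[C:1]#[C:7]Br>>CC[C@@:2]1(C)[N:4]=[N:5][C:1](C)=[C:7]1Br`? Two bonds form, C2-C7 and N5-C1, and no bond breaks. What else changes? C2-N4 drops to a single bond and C7-C1 drops to a double bond, while N4-N5 is drawn as a double bond on both sides of the arrow.

Now take the two molecules in turn. On the left you have `CC[C:2](C)=[N+:4]=[N-:5]`, a diazo compound. Its chain runs C2, N4, N5: C2 carries a methyl group and an ethyl group, N4 bears the formal plus charge and N5 the formal minus charge. On the right you have `C[C:1]#[C:7]Br`, an alkyne. C1 carries a methyl group, C7 carries the bromine, and a triple bond joins the two.

How do the ends pair up? The outer atoms of the chain are C2 and N5, and each of them meets one alkyne carbon: C2 bonds to C7 and N5 bonds to C1. That places the bromine-bearing carbon next to C2, and C1, with its methyl group, next to N5.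

What do you get? You get `CC[C@@:2]1(C)[N:4]=[N:5][C:1](C)=[C:7]1Br`, a five-membered ring that runs C2, N4, N5, C1, C7 and back to C2. Look at C2 in that ring: it now has four single bonds, to the methyl group, the ethyl group, N4 and C7, and the drawing gives it one definite configuration. The formal charges on N4 and N5 are gone. C7 keeps its bromine and C1 keeps its methyl group.

All of this belongs to one step, and at the saddle point the reacting atoms form a ring of five atoms. How high is that saddle point?

Energies are electronic, at B3LYP-D3(BJ)/def2-SVP; the barrier is counted from the complex of the two partners; each number in a solvent rests on single points at the gas-phase geometries and is set against the gas phase; 0.5 kcal/mol or less counts as about the same. For this step the calculation gives a barrier of 12.9 kcal/mol in the gas phase. In the conductor-like model acetonitrile raises the barrier by 0.3 kcal/mol and toluene raises it by 0.2 kcal/mol: both count as about the same as in the gas phase. In SMD acetonitrile lowers the barrier by 0.1 kcal/mol and toluene lowers it by 0.1 kcal/mol: both count as about the same as in the gas phase. The conductor-like model and SMD lie within 0.5 kcal/mol of each other in the barrier, for each solvent. By charge is meant the IAO charge. The labelled atoms are C1 and C7 of the alkyne and C2, N4 and N5 of the diazo chain, and at them C2-C7 and N5-C1 form, C2-N4 drops to a single bond and C7-C1 drops to a double bond. Signs aside, the labelled atoms bear 0.11 e less charge at the transition state than at the reactant end of the path. Take 100 steps computed alike whose labelled atoms bear over 0.10 e less charge, signs aside, at the transition state: acetonitrile in the conductor-like model lowers the barrier in 31 of them, leaves it about the same in 36 and raises it in 33; this step is among the 36 with about the same barrier; in SMD acetonitrile leaves this step's barrier about the same.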